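On seeing the two structures, the forecaster thought of one of the most reactive kinds of dipole. Here is the reaction as drawn: `[CH:7]#[N+:8][CH2-:9].CC(C)[C:6]#[C:5]C>>CC(C)[C:6]1=[C:5](C)[CH2:9][N:8]=[CH:7]1`. As drawn, from left to right, this step is a 1,3-dipolar cycloaddition of a nitrile ylide to an alkyne. Partner A is `[CH:7]#[N+:8][CH2-:9]`, which bears C7, N8 and C9, and partner B is `C[C:5]#[C:6]C(C)C`, which bears C5 and C6.

Read the drawing with me before anything else. C7-C6 forms and C9-C5 forms. C5 carries a methyl group and C6 an isopropyl group. The triple bonds C6-C5 and C7-N8 on the left are double bonds on the right. The product as drawn is a five-membered ring holding one nitrogen.

Now think as the forecaster did, with only these drawings in hand. How hard should this step be? The forecaster reasoned that the ylide should have a high-lying occupied orbital concentrated on C9 (probably the wrong end, as in this ylide that orbital is usually held to be larger on C7), and that this should keep the barrier low. It argued that the alkyl groups should offer no activation, and that they should push the barrier somewhat above that of a bare alkyne. The forecaster expected a large release of energy on closing the ring, and it judged that the barrier should stay low.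

What about the two new bonds? The forecaster thought, probably mistakenly, that C9 should be the better nucleophile of the two ends, a role usually given to C7, and it reasoned that C5 should be the easier target with only its methyl group. The forecaster expected C9-C5 to be the shorter forming bond at the transition state, and it expected C7-C6 to be the longer one. A low barrier and a strongly exothermic step should also mean a saddle point close to the reactants, so the forecaster pictured an early transition state.

Now to the calculation. What follows is electronic energy at ωB97M-V/def2-TZVP on geometries from B3LYP-D3(BJ)/def2-SVP in the gas phase wherever nothing else is named, with each barrier counted from the separated molecules. Begin with the two ends of the path: this step comes with a reaction energy of -92.9 kcal/mol in electronic energy between the separate, relaxed molecules of the two sides at ωB97M-V/def2-TZVP//B3LYP-D3(BJ)/def2-SVP in the gas phase. How high is the barrier between them? The computed path has a barrier in electronic energy above the separated molecules at ωB97M-V/def2-TZVP//B3LYP-D3(BJ)/def2-SVP in the gas phase that comes to 12.1 kcal/mol. The blind forecast of 12.0 kcal/mol for the barrier in electronic energy above the separated molecules at ωB97M-V/def2-TZVP//B3LYP-D3(BJ)/def2-SVP in the gas phase lies 0.1 kcal/mol under the calculated value and counts as a hit.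

Next, the structure at the top of the path. The optimised saddle point has a single imaginary frequency of 401i cm-1. Take C7-C6: this structure shows a C7-C6 distance of 2.45 Å at the transition state. The forecast of 2.45 Å for C7-C6 is exactly the calculated value and counts as a hit. And the other forming bond? Here you find a C9-C5 distance of 2.44 Å. The forecast of 2.25 Å for C9-C5 is 0.19 Å shorter than the calculated value. Compare the finished ring, with a C7-C6 distance of 1.48 Å at the product end of the path and a C9-C5 distance of 1.51 Å.

How far have the bonds come at the saddle point? The charges are IAO charges and the bond orders are of Wiberg's kind, in the IAO basis, at B3LYP-D3(BJ)/def2-SVP. C7-C6 has covered 19% of the way to its product bond order at the transition state, and C9-C5 has covered 21% of the way to its product bond order. On average the two forming bonds stand at 20% of their change in bond order. At the saddle point, the bonds carried over from the starting molecules show a bond order of 2.57 for C6-C5 and a bond order of 1.47 for N8-C9.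

What has happened to the charge on each partner? Partner A has given up 0.07 e of charge at the transition state, and partner B has taken up 0.07 e of charge at the transition state. Along the path the bonds change in one stage. Where on that path does the saddle point stand? The blind forecast that the transition state would be early holds: the saddle point is early.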